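Let us put the reaction on the board as drawn: `CC(C)[C:6]([C:8](C)=[C:5](C)[CH3:9])=[O:2]>>CC(C)/[C:6](=[C:8](\C)[C:5](C)=[CH2:9])[OH:2]`. Here C6 is the carbonyl carbon, double-bonded to O2 and carrying the isopropyl group. C6 is joined to C8, which bears a methyl group and is double-bonded to C5. C5 carries a methyl group of its own and the methyl carbon C9, and C9 holds H9, the hydrogen that moves. The second member is `C[C:5]([CH3:9])=[C:8](C)[C:6](=[O:2])c1ccc([N+](=O)[O-])cc1`, with the same chain and a 4-nitrophenyl group on C6 in place of the isopropyl group. We have one change, then, and it sits on C6, next to O2, the atom that gains a bond. In both members H9-C9 breaks and H9-O2 forms. In the drawn product C9-C5 rises to a double bond, C5-C8 drops to a single bond, C8-C6 rises to a double bond and C6-O2 drops to a single bond, and we are left with a dienol.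

What should a 4-nitrophenyl group do here? The forecaster reasoned, mistakenly, that the aryl ring would delocalize the negative charge reaching O2 and the carbon framework as H9 crosses; resonance spreads such a charge over O2, C8 and C9, not into a ring on C6. It expected the ring also to conjugate with the developing enol double bond at the transition state. Against this the forecaster thought that the same group would make O2 less basic. The forecaster concluded that the supposed delocalization would outweigh the lost basicity. It guessed that the 4-nitrophenyl member would have the lower barrier and put a figure on the gap.

Unless the sentence names something else, read every energy as electronic energy at ωB97M-V/def2-TZVP on geometries from B3LYP-D3(BJ)/def2-SVP in the gas phase and every barrier as measured from the reactant at its lowest located minimum. On the direction of the effect, the blind forecast that the 4-nitrophenyl member would have the lower barrier does not hold: the barrier in electronic energy above the reactant at its lowest located minimum at ωB97M-V/def2-TZVP//B3LYP-D3(BJ)/def2-SVP in the gas phase for the isopropyl member, 29.6 kcal/mol, is lower than that for the 4-nitrophenyl member, 31.4 kcal/mol. As for the size of the gap, the blind forecast of 1.5 kcal/mol for the gap by which the 4-nitrophenyl member would lie below the other, both barriers taken in electronic energy above the reactant at its lowest located minimum at ωB97M-V/def2-TZVP//B3LYP-D3(BJ)/def2-SVP in the gas phase, came out 3.3 kcal/mol too large. Taking the pair from isopropyl to 4-nitrophenyl, the barrier in electronic energy above the reactant at its lowest located minimum at ωB97M-V/def2-TZVP//B3LYP-D3(BJ)/def2-SVP in the gas phase of the 4-nitrophenyl member lies 1.8 kcal/mol above that of the isopropyl member.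

Now we turn to the two transition states and to the atoms around H9. By bond order is meant the Wiberg bond order in the IAO basis, by charge the IAO charge, at B3LYP-D3(BJ)/def2-SVP. How does H9-O2 stand at O2, beside the changed group, and how does H9-C9 stand then at the other end, with the charges on the three atoms? The two members are about the same in the H9-O2 distance, the H9-C9 distance, the charge on H9, the charge on C9 and the charge on O2, all at the transition state.

Inside each member, how do these two bonds compare? H9-C9 and H9-O2 are about equally far along at the transition state of the isopropyl member, and H9-C9 and H9-O2 are about equally far along at the transition state of the 4-nitrophenyl member. Along the path as a whole, the transition state is central in both members.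

Where does each step end? The reaction energy in electronic energy between the reactant and the product, each at its lowest located minimum at ωB97M-V/def2-TZVP//B3LYP-D3(BJ)/def2-SVP in the gas phase for the isopropyl member, 9.9 kcal/mol, and that for the 4-nitrophenyl member, 9.7 kcal/mol, are about the same.

Finally we return to the barriers. The barrier in electronic energy above the reactant at its lowest located minimum at B3LYP-D3(BJ)/def2-SVP in the gas phase for the isopropyl member, 26.1 kcal/mol, is lower than that for the 4-nitrophenyl member, 27.3 kcal/mol.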